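In `COC[C:6]#[N+:1][S-:9].CC(C)(C)[C:7]#[CH:2]>>COC[c:6]1[n:1][s:9][cH:2][c:7]1C(C)(C)C`, a methoxymethyl group sits on C6 of the nitrile sulfide and a tert-butyl group on C7 of the alkyne, while C2, the alkyne's other carbon, bears one hydrogen. The step drawn here, read from left to right, is a 1,3-dipolar cycloaddition of a nitrile sulfide to an alkyne. The nitrile sulfide `COC[C:6]#[N+:1][S-:9]` holds a chain of three atoms, C6, N1 and S9. C6 is joined to N1 by a triple bond and N1 to S9 by a single bond; the formal positive charge stands on N1 and the formal negative charge on S9. S9 is the terminal atom of the chain and carries no further group. The methylene carbon of the methoxymethyl group links C6 to an ether oxygen, and that oxygen bears a methyl group. The alkyne `[CH:2]#[C:7]C(C)(C)C` has its triple bond between C7 and C2: C2 is the terminal carbon, and C7 is attached to the quaternary carbon of the tert-butyl group, which carries three methyl groups. Two bonds form: C6-C7 joins the carbon end of the nitrile sulfide to the substituted alkyne carbon, and S9-C2 joins the sulfur end to the terminal alkyne carbon. No bond breaks. C6-N1 and C7-C2 are the two triple bonds of the reactants; in a Kekulé drawing of the product each is a double bond. The bond between nitrogen and sulfur stays in place. The product `COC[c:6]1[n:1][s:9][cH:2][c:7]1C(C)(C)C` holds a new five-membered ring of C6, N1, S9, C2 and C7, free of formal charges, with three ring atoms from the nitrile sulfide and two from the alkyne; in it C6 bears the methoxymethyl group, the neighbouring C7 the tert-butyl group, and C2 its hydrogen beside S9. In this class two molecules meet at the saddle point; level, geometries and harmonic frequencies: B3LYP-D3(BJ)/def2-SVP; ideal gases, 298.15 K, 1 atm each; barriers count from the separated molecules. From electronic to Gibbs free energy a barrier adds three changes: zero-point energy, thermal enthalpy, and entropy times minus the temperature. 8.9 kcal/mol in electronic energy, 22.0 kcal/mol in free energy: a correction of +13.1 kcal/mol. By itself the entropy term is +12.6 kcal/mol: two molecules that moved freely are one unit at the saddle point, and that motion is now vibration. In the 337 reactions counted for this class the median correction is +12.0 kcal/mol, four in five from +10.6 kcal/mol to +13.8 kcal/mol; here it lies inside that range. What to try on a further reaction of the class: add 12.0 kcal/mol, allow a margin of 1.8 kcal/mol; at least four cases in five stayed inside that. 8.9 kcal/mol plus 12.0 kcal/mol makes 20.9 kcal/mol; computed: 22.0 kcal/mol; the gap, 1.1 kcal/mol, lies inside the margin.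

How often such an estimate holds was counted on some computed cases of the class; for further cases it may hold less often.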